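Two drawings come before any claim: `C[C:12]1=[C:2](C)[CH2:11][CH:5](O)[NH:13]1>>C/[C:12]([C:2](C)=[CH2:11])=[NH+:13]/[CH-:5]O` is the first reaction and `C[c:7]1nc[o:1][cH:4]1>>C[C@H:7]1N=C[O+:1]=[C-:4]1` is the second reaction. When the count goes from electronic energy to free energy, does the gap between the barrier of the ring opening of the hydroxyl-bearing nitrogen ring and the barrier of the hydrogen shift on the methyloxazole move, and by how much?

Nothing is taken on trust here, and the drawings are checked atom by atom. Begin with the first reaction. Its reactant `C[C:12]1=[C:2](C)[CH2:11][CH:5](O)[NH:13]1` is a ring of five atoms. Going round, the ring atoms are C12, C2, C11, C5 and N13. C12 and C2 are joined by a double bond, and each of them bears a methyl group. C11 is a methylene carbon between C2 and C5. C5 bears a hydroxyl group and one hydrogen, and it stands between C11 and N13. N13 bears one hydrogen and is bonded to C12. Counting the bonds to hydrogen off the drawing gives six in the two methyl groups, two on C11, one on C5, one on the hydroxyl oxygen and one on N13, eleven altogether.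

The product `C/[C:12]([C:2](C)=[CH2:11])=[NH+:13]/[CH-:5]O` is an open chain. C5-C11 breaks, and it is the one bond of the skeleton that is cut. C12-C2 drops to a single bond and C11-C2 rises to a double bond. C11 ends as the terminal methylene carbon of a carbon-carbon double bond. N13 is drawn in the product with a double bond to C12 and a formal positive charge. C5, still bearing its hydroxyl group and still attached to N13, carries a formal negative charge. Every hydrogen stays on the atom that held it at the start. New at the end are the open chain, the terminal double bond and the pair of formal charges; gone is the ring.

Now the second reaction. Its reactant `C[c:7]1nc[o:1][cH:4]1` is a methyloxazole, again a ring of five atoms, with one oxygen and one nitrogen in it. C7 bears the methyl group and is bonded to the ring nitrogen and to C4. C4 bears H4 and stands between C7 and O1. The remaining ring carbon, between O1 and the nitrogen, bears one hydrogen and has no label. The bonds to hydrogen are three in the methyl group, the one from C4 to H4 and the one on the unlabelled carbon, five altogether.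

The product `C[C@H:7]1N=C[O+:1]=[C-:4]1` keeps the ring. C4-H4 breaks and C7-H4 forms: the hydrogen goes from one ring carbon to its neighbour. C7-C4 drops to a single bond and C4-O1 rises to a double bond. C7 now holds four single bonds, to the methyl group, to the former H4, to the nitrogen and to C4, and it is drawn as a stereocentre. C4 is left with no hydrogen and a formal negative charge, and O1 carries a formal positive charge. The nitrogen is drawn with a double bond to the unlabelled carbon.

Where are the two alike? Both reactants are uncharged rings of five atoms with one nitrogen in the ring, and both products are drawn with a negative carbon next to a positive heteroatom. They part in much else. One ring opens and the other stays closed. One reaction cuts a carbon-carbon bond, the other trades one carbon-hydrogen bond for another. One molecule bears two methyl groups and a hydroxyl group, the other a single methyl group.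

Read off the lists of changing bonds, in the second reaction a hydrogen is among the atoms whose bonds form or break, in the first reaction none is; both start from one molecule and end as one. Each barrier is counted from the minimum at the reactant end of the path; all stand at ωB97M-V/def2-TZVP on geometries from B3LYP-D3(BJ)/def2-SVP in the gas phase. Temperature 298.15 K; zero-point and thermal terms from a frequency calculation at B3LYP-D3(BJ)/def2-SVP. The first reaction's barrier in kcal/mol: electronic energy 62.2; with zero-point energy 59.7; enthalpy 60.0; free energy (harmonic, 1 atm) 59.3; free energy (low modes after Grimme, 1 M) 59.3. The barrier of the second reaction, kind by kind, in kcal/mol: 65.3 (electronic energy), 62.1 (with zero-point energy), 62.0 (enthalpy), 62.3 (free energy, harmonic, 1 atm), 62.2 (free energy, low modes after Grimme, 1 M). A move of the standard state from 1 atm to 1 M changes neither free-energy barrier: one species goes in and one saddle point comes out in each reaction. What is left of the last step once the standard state is set aside, about 0.0 in the first reaction and about 0.0 kcal/mol in the second, is the low modes' treatment after Grimme.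

For the hydrogen shift on the methyloxazole and the opening of the nitrogen ring, the calculation finds that adding zero-point energy moves the second reaction's barrier by -3.2 and the first reaction's by -2.5 kcal/mol: the second reaction's step is the lower by 0.7 kcal/mol. With the bonds to hydrogen counted off the drawings, the first reaction has eleven modes above 2,500 cm-1 in the reactant and eleven at the saddle point; the second has five and four; in both the first count equals the number of bonds to hydrogen atoms. C4-H4 is the bond to hydrogen that breaks in the methyloxazole, and split by the computed stretches, the modes above 2,500 cm-1 move the first reaction's barrier by +0.6 and the second's by -4.7 kcal/mol: the second reaction's part is the lower by 5.3 kcal/mol; all other modes together move the first's by -3.1 and the second's by +1.5 kcal/mol. How does the pair of ring opening and hydrogen shift stand among other pairs? As in 79 of 100 pairs of this kind, the reaction with a hydrogen among the atoms whose bonds form or break has the lower zero-point step. The modes above 2,500 cm-1 are the stretches of the bonds to hydrogen; in the second reaction the hydrogen whose bond breaks has no such stretch at the saddle point, and that stretch's zero-point energy comes off the barrier. Among its computed kin the ring opening has a place: the first reaction's zero-point step, -2.5 kcal/mol, lies between the first and the last tenth of the 5,257 reactions from one molecule with no hydrogen among the atoms whose bonds form or break: median -1.9, first and last tenth -3.3 and -0.8 kcal/mol. The shift of H4 from C4 to C7 has kin of its own: the second reaction's zero-point step, -3.2 kcal/mol, lies between the first and the last tenth of the 830 reactions from one molecule, where a hydrogen goes from carbon to carbon: median -3.7, first and last tenth -5.2 and -2.7 kcal/mol. Back to the question asked at the start on ring opening and hydrogen shift: counted as the first reaction's barrier less the second's, the gap is -3.1 kcal/mol in electronic energy and -2.9 kcal/mol in free energy (low modes after Grimme, 1 M): it has moved by no more than 1.0 kcal/mol.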